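How do the bonds change in this reaction: `O=c1o[cH:6][cH:8][cH:7][c:9]1Cl.CC(C)(C)[C:4]#[CH:2]>>CC(C)(C)[C:4]1=[CH:2][C@@:9]2(Cl)C(=O)O[C@@H:6]1[CH:8]=[CH:7]2`?

As drawn, from left to right, this step is a Diels-Alder reaction of a 2-pyrone with an alkyne.

Start with the bonds that have to be made and broken. Two bonds form, C9-C2 and C6-C4, and none breaks outright; the remaining changes are changes of order between atoms that stay joined.

Now look at what these atoms are. The pyrone `O=c1o[cH:6][cH:8][cH:7][c:9]1Cl` is a six-membered ring of five carbons and one oxygen. The ring oxygen is bonded to the carbonyl carbon on one side and to C6 on the other. From C6 the ring runs through C8 and C7 to C9, and C9 is bonded to the carbonyl carbon. C6, C8 and C7 each carry one hydrogen; C9 carries the chlorine. Written with localised double bonds, the ring has them at C8-C6 and C9-C7, with a single bond at C7-C8. C6 and C9 are the two ends of this four-carbon stretch, and they take up the new bonds.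

The alkyne `[CH:2]#[C:4]C(C)(C)C` has its triple bond between C2 and C4. C2 is the terminal carbon and carries one hydrogen; C4 carries the tert-butyl group. As drawn, C2 bonds to the chlorine-bearing C9, and C4 bonds to C6, the ring carbon beside the oxygen.

Within the pyrone, C8-C6 drops to a single bond, C9-C7 drops to a single bond, and C7-C8 rises to a double bond. In the alkyne, C2-C4 drops to a double bond.

The product `CC(C)(C)[C:4]1=[CH:2][C@:9]2(Cl)[CH:7]=[CH:8][C@H:6]1OC2=O` is a bicyclic lactone with C9 and C6 as bridgeheads, joined by three bridges of two atoms each: C2-C4, C7-C8 and the ester group.

B3LYP-D3(BJ)/def2-SVP, gas phase, for energies, geometries and harmonic frequencies alike; in this class two molecules meet at the saddle point, and both barriers count from the separated molecules.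

Added here is the change in zero-point energy, the energy that a molecule's vibrations keep even at absolute zero.

A correction of +0.7 kcal/mol leads from 18.2 kcal/mol in electronic energy to 18.9 kcal/mol with zero-point energy.

Over 157 counted reactions of the class: a median of +0.7 kcal/mol, +0.5 kcal/mol to +1.0 kcal/mol for four in five.

What to try on a further reaction of the class: add 0.7 kcal/mol, allow a margin of 0.3 kcal/mol; at least four cases in five stayed inside that.

Here: 18.2 kcal/mol plus 0.7 kcal/mol makes 18.9 kcal/mol, against 18.9 kcal/mol computed: 0.0 kcal/mol apart, inside the margin.

How often such an estimate holds was counted on some computed cases of the class; for further cases it may hold less often.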